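What the forecaster could see was the drawing of the two molecules and the bonds that change; what it could not see was any number from the calculation. The step as drawn is `C[C:8](C)=[N+:5]=[N-:2].c1ccc(C[C:4]#[CH:3])nc1>>C[C:8]1(C)[N:5]=[N:2][C:4](Cc2ccccn2)=[CH:3]1`.

The step drawn here, read from left to right, is a 1,3-dipolar cycloaddition of a diazo compound to an alkyne.

Partner A is `C[C:8](C)=[N+:5]=[N-:2]`, which bears N2, N5 and C8, and partner B is `[CH:3]#[C:4]Cc1ccccn1`, which bears C3 and C4. C8 carries two methyl groups. C3 is the terminal carbon of the triple bond, and C4 is its internal carbon, which bears a methylene group joined to a pyridine ring. C8-C3 and N2-C4 form and close a ring of five atoms.

What should the structures lead one to think? The forecaster reasoned that the two methyl groups on C8 should make the diazo carbon the nucleophilic end of the dipole. It expected that end to attack the empty orbital of the alkyne at C3, and it expected N2 to close onto C4. It reasoned that the carbon end should lead, and that the C8-C3 distance should be shorter than the N2-C4 distance. The forecaster thought the methylene link would keep the pyridine ring out of conjugation with the triple bond. It expected the group on C4 to delay N2-C4 a little further.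

The forecaster judged that an unactivated alkyne with a dialkyl diazo compound should react less readily than an electron-poor partner. It expected a strongly exothermic step, and it concluded that the transition state should be early. Both forming bonds should then be long, with the geometry still closer to the separated reactants than to the ring.

How long are the new contacts at the saddle point? The optimised structure has C8-C3 measuring 2.23 Å at the transition state. The forecast of 2.20 Å for C8-C3 was 0.03 Å too short, which counts as a hit. On the nitrogen side of the ring, the calculation has N2-C4 measuring 2.39 Å. The forecast of 2.50 Å for N2-C4 was 0.11 Å too long, which counts as a hit. In the finished ring the path arrives at C8-C3 measuring 1.50 Å at the product end of the path and N2-C4 measuring 1.44 Å.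

What does it cost to reach this geometry? Unless the sentence names something else, read every energy as electronic energy at ωB97M-V/def2-TZVP on geometries from B3LYP-D3(BJ)/def2-SVP in the gas phase and every barrier as measured from the complex of the two partners. The electronic distortion energy of partner A at B3LYP-D3(BJ)/def2-SVP in the gas phase, 15.0 kcal/mol, is larger than that of partner B, 8.2 kcal/mol. Against that cost stands an electronic interaction energy of -13.5 kcal/mol between the two distorted partners at the transition state at B3LYP-D3(BJ)/def2-SVP in the gas phase.

How high is the climb? The calculation arrives at a barrier of 15.2 kcal/mol at ωB97M-V/def2-TZVP//B3LYP-D3(BJ)/def2-SVP in the gas phase, in electronic energy, above the complex of the two partners. The blind forecast of 16.0 kcal/mol for the barrier in electronic energy above the complex of the two partners at ωB97M-V/def2-TZVP//B3LYP-D3(BJ)/def2-SVP in the gas phase was 0.8 kcal/mol too high, which counts as a hit.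

What form does the path take, and where does it end? The path runs in one stage. The step as a whole comes with a reaction energy of -57.2 kcal/mol at ωB97M-V/def2-TZVP//B3LYP-D3(BJ)/def2-SVP in the gas phase, in electronic energy, between the minima at the two ends of the path.

One convention comes next: bond orders are Wiberg bond orders in the IAO basis and charges are IAO charges, at B3LYP-D3(BJ)/def2-SVP. How far have the bonds come at the saddle point? The bond order of C8-C3 at the transition state, 0.29, is larger than that of N2-C4, 0.22. The bonds already present in the partners show a bond order of 1.28 for C8-N5 at the transition state, a bond order of 2.57 for C3-C4 and a bond order of 2.28 for N5-N2. C8-C3 has made 29% of its change in bond order, and N2-C4 has made 20% of its change in bond order. On average the two forming bonds stand at 25% of their change in bond order. The blind forecast that the transition state would be early holds: the transition state is early.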